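`C[C:6](=O)[C@:2]1(C)[CH:5]=[CH:4][C:8](c2ccccn2)=[CH:3]1`

Make C6-C5, break C6-C2: those are the only two bonds that appear or disappear in `C[C:6](=O)[C@:2]1(C)[CH:5]=[CH:4][C:8](c2ccccn2)=[CH:3]1>>C[C:6](=O)[C@H:5]1[C:2](C)=[CH:3][C:8](c2ccccn2)=[CH:4]1`.

The step drawn here, read from left to right, is a [1,5]-sigmatropic shift of an acyl group around a cyclopentadiene ring.

Reactant, going round the five-membered carbon ring: C2, C5, C4, C8, C3, and back to C2. C2 is the one saturated ring carbon, and it carries no hydrogen. Its four neighbours are C5, C3, a methyl group and the carbonyl carbon C6 of the acetyl group, so C2 is a quaternary stereocentre, drawn with a defined configuration. C6 has its double-bonded oxygen and a methyl group of its own. C5 and C4 each bear one hydrogen and share one ring double bond. C8 bears the pyridine ring, attached through the pyridine carbon next to the nitrogen, and shares the second ring double bond with C3, which bears one hydrogen.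

Note that C5 and C3 are the two ring neighbours of C2, and the acetyl carbon C6 bonds to C5, the neighbour on the side of the unsubstituted double bond.

Now the changes, bond by bond. C6-C2 breaks and C6-C5 forms. C5-C4 drops to a single bond. C2-C3 rises to a double bond. C4-C8 rises to a double bond. C8-C3 drops to a single bond. That makes four ring bonds with a new order; the fifth, between the old and the new acetyl-bearing carbons, is single on both sides.

New in the product: C5 is the saturated ring carbon and a stereocentre, bearing its hydrogen and the acetyl group, while C2 keeps only its methyl group as a substituent. The ring double bonds are now C2-C3 and C4-C8.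

B3LYP-D3(BJ)/def2-SVP for energies, geometries and harmonic frequencies alike, an ideal gas at 298.15 K and 1 atm; in this class one molecule passes through the saddle point, and barriers count from the reactant at its lowest located minimum. A Gibbs free energy of activation adds to the electronic barrier the changes in zero-point energy, thermal enthalpy and, times minus the temperature, entropy. The barrier goes from 26.9 kcal/mol in electronic energy to 26.0 kcal/mol in free energy: by -0.9 kcal/mol. Four in five of 145 counted reactions of the class show a correction from -1.4 kcal/mol to +0.1 kcal/mol, median -0.6 kcal/mol; here it lies inside that range. Among these reactions a correction of -0.6 kcal/mol brought the electronic barrier to the one in free energy, within a margin of 0.8 kcal/mol, in at least four cases in five. 26.9 kcal/mol less 0.6 kcal/mol leaves 26.3 kcal/mol; computed: 26.0 kcal/mol; the gap, 0.3 kcal/mol, lies inside the margin.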